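Bonds to make in `C[C:1](C)=[C:7]=O.C[C:9]#[C:2]C#N>>C[C:1]1(C)[C:7](=O)[C:9](C)=[C:2]1C#N`: C1-C2 and C7-C9; bonds that go down in order: C1-C7 and C9-C2. The step drawn here, read from left to right, is a [2+2] cycloaddition of a ketene with an alkyne to a cyclobutenone.

Start with the ketene, `C[C:1](C)=[C:7]=O`. C1 carries two methyl groups and a double bond to C7, and it bears no hydrogen. C7 has two double bonds, one to C1 and one to the oxygen, and carries no substituent at all. The two carbons of the ketene are plainly different ends.

Now the alkyne, `C[C:9]#[C:2]C#N`. C9 and C2 are the two ends of the carbon-carbon triple bond. C9 carries a methyl group and C2 carries the cyano group, so this partner has two different ends as well, and neither of them bears hydrogen. The triple bond inside the cyano group stands unchanged on both sides of the arrow.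

The labels fix the pairing as drawn. C1, the carbon with the two methyl groups, bonds to C2, the alkyne carbon with the cyano group. C7 bonds to C9, the alkyne carbon with the methyl group. Two bonds form, C1-C2 and C7-C9. C1-C7 drops to a single bond, and C9-C2 drops to a double bond. The carbon-oxygen double bond on C7 stays as drawn.

New in the product is a four-membered all-carbon ring, with a ketone carbonyl at C7, both methyl groups on C1, and a ring double bond between C9 and C2 that keeps its methyl and cyano groups.

Electronic energies in the gas phase, barriers from the separated molecules; both levels on geometries from B3LYP-D3(BJ)/def2-SVP. From B3LYP-D3(BJ)/def2-SVP to B3LYP-D3(BJ)/def2-TZVP this step's barrier goes from 21.3 kcal/mol to 23.9 kcal/mol: by +2.6 kcal/mol. Its class, 70 steps computed alike, has a median of +2.9 kcal/mol for that change, with eight of ten from +2.0 kcal/mol to +3.8 kcal/mol: this step lies inside that span. For a next step of this class computed alike: add the class's median to the barrier at B3LYP-D3(BJ)/def2-SVP and allow for 0.9 kcal/mol: in eight of ten or more of these steps the sum lay that near the barrier at B3LYP-D3(BJ)/def2-TZVP. For this step the sum is 24.2 kcal/mol and the barrier at B3LYP-D3(BJ)/def2-TZVP 23.9 kcal/mol: 0.3 kcal/mol apart, within the allowance; taken as it is, the barrier at B3LYP-D3(BJ)/def2-SVP misses that at B3LYP-D3(BJ)/def2-TZVP by 2.6 kcal/mol; this step is itself among the 70 steps counted.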